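`C/[N:9]=[NH+:4]\[C-:6](C)O.[H][H]`

On seeing the structures, the forecaster thought of a three-atom array, C6, N4 and N9, that would take up a hydrogen molecule across its two ends in a single motion. As drawn, C6 carries a formal negative charge together with a methyl and a hydroxy group, N4 carries a formal positive charge and one hydrogen, and N9 carries a methyl group. Partner A is `C/[N:9]=[NH+:4]\[C-:6](C)O`, which bears N4, C6 and N9, and partner B is `[H][H]`, which bears Ha and Hb. In the drawn reaction C6-Ha forms, N9-Hb forms and Ha-Hb breaks, and the product is a neutral molecule without formal charges.

The forecaster reasoned that the two groups on C6 would make this carbon a softer attacking end. It reasoned that the hydrogen-bearing N4 would steady the negative character developing in the hydrogen molecule. The forecaster judged the hydrogen molecule a poor partner because its bond is strong and nonpolar, so that a barrier was expected to remain despite the helpful electronics of the array. For the geometry, Ha-Hb was expected to be stretched beyond its resting length but still intact, and N9-Hb was expected to be still long. The forecaster concluded that the breaking of one bond and the making of the other two would be comparably advanced, so that the transition state should lie midway along the path.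

The optimised saddle point can be taken bond by bond, beginning with the hydrogen molecule itself. The path starts with Ha-Hb at 0.77 Å at the reactant end of the path. At the saddle point the calculation finds Ha-Hb at 0.93 Å at the transition state; the forecast of 1.02 Å for Ha-Hb came out 0.09 Å too long, which counts as a hit. The next bond to ask about is the one to nitrogen. The optimised structure has N9-Hb at 1.51 Å, against N9-Hb at 1.03 Å at the product end of the path. On this distance, the blind forecast of 1.35 Å for N9-Hb at the transition state came out 0.16 Å too short. The bond to carbon appears as C6-Ha at 1.87 Å and ends as C6-Ha at 1.12 Å at the product end of the path. The saddle point carries a single imaginary frequency of 863i cm-1, and the path has a single stage.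

How high is the climb to this geometry? For the energies, what follows is electronic energy at ωB97M-V/def2-TZVP on geometries from B3LYP-D3(BJ)/def2-SVP in the gas phase wherever nothing else is named, with each barrier counted from the complex of the two partners. Computed in this way, the step has a barrier of 18.2 kcal/mol in electronic energy above the complex of the two partners at ωB97M-V/def2-TZVP//B3LYP-D3(BJ)/def2-SVP in the gas phase. The blind forecast of 21.0 kcal/mol for the barrier in electronic energy above the complex of the two partners at ωB97M-V/def2-TZVP//B3LYP-D3(BJ)/def2-SVP in the gas phase came out 2.8 kcal/mol too high. The other end of the path is reached with a -52.9 kcal/mol reaction energy in electronic energy between the minima at the two ends of the path at ωB97M-V/def2-TZVP//B3LYP-D3(BJ)/def2-SVP in the gas phase.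

How far have the bonds changed at the saddle point? Lengths alone do not put bonds of different kinds on one scale, and bond orders serve for that; by bond order is meant the Wiberg bond order in the IAO basis, by charge the IAO charge, at B3LYP-D3(BJ)/def2-SVP. The analysis shows Ha-Hb with a bond order of 0.61 at the transition state and N9-Hb with a bond order of 0.34. For the bond to carbon, C6-Ha stands at 28% of its change in bond order. Over all of them, the three forming and breaking bonds have made 33% of their change in bond order on average. As to where the saddle point lies on the path, the blind forecast that the transition state would be central does not hold: the saddle point is early.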